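`CC(C)(c1ccc(Br)cc1)[S@H+:5][SiH2-:1]`

Let us begin at the reactant end of the path, where H5 is bonded to S5, and put the whole step on the board: `CC(C)(c1ccc(Br)cc1)[S@H+:5][SiH2-:1]>>CC(C)(c1ccc(Br)cc1)[S:5][SiH3:1]`. Take the left side atom by atom. S5 has three bonds, one to the carbon that carries two methyl groups and the bromophenyl ring, one to Si1 and one to H5, and it bears a formal positive charge. Si1 has three bonds, one to S5 and two to its own hydrogens, and it bears a formal negative charge. The bromine stands on the ring carbon opposite the one that joins the ring to the rest of the molecule. Now the right side. S5 has two bonds, to that same carbon and to Si1; Si1 has four bonds, three of them to hydrogens, and the formal charges are gone. H5 is the atom that changes partner.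

The step drawn here, read from left to right, is a shift of a hydrogen from sulfur to silicon in the Lewis adduct of a silylene with a single thiol molecule, the second half of the insertion into the S-H bond, computed in the gas phase.

On the board we write down two changes: Si1-H5 forms and S5-H5 breaks. Everything else in the drawing keeps its connections.

Two conventions go up in the corner of the board. For all that comes, energies are given in electronic energy at B3LYP-D3(BJ)/def2-SVP in the gas phase and a barrier is counted from the minimum at the reactant end of the path, unless something else is named. For the bonds we add that bond orders are Wiberg bond orders in the IAO basis.

Let us now walk along the path, with our eyes on H5 and its two neighbours, Si1 and S5. In the calculation, 28% into the stretch of the path in which the bonds change, the electronic energy at B3LYP-D3(BJ)/def2-SVP in the gas phase stands at 13.5 kcal/mol above the minimum at the reactant end of the path; Si1-H5 is 1.97 Å long (bond order 0.18), S5-H5 is 1.40 Å long (0.79).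

Where does the transition state lie? The transition state comes at 63% of the stretch of the path in which the bonds change.

How much of their change in bond order have the two bonds to H5 made at that point? The two forming and breaking bonds have made 59% of their change in bond order at the transition state, on average: by that measure (under 40% early, over 60% late) it is central; where it lies on the way, in per cent of the stretch, is another measure.

How high is the climb to it? The calculation gives a barrier of 16.3 kcal/mol at B3LYP-D3(BJ)/def2-SVP in the gas phase, in electronic energy, above the minimum at the reactant end of the path. Beside it we write a barrier of 19.7 kcal/mol at ωB97M-V/def2-TZVP//B3LYP-D3(BJ)/def2-SVP in the gas phase, in electronic energy, above the minimum at the reactant end of the path. The path has a single stage.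

We stay with H5 and read Si1-H5 and S5-H5 once again. On the computed path, 93% into the stretch of the path in which the bonds change, the electronic energy at B3LYP-D3(BJ)/def2-SVP in the gas phase stands at 10.8 kcal/mol above the minimum at the reactant end of the path; Si1-H5 is 1.51 Å long (bond order 0.85), S5-H5 is 1.98 Å long (0.13). At 93% of that stretch the path is not yet at its end: the energy there lies 54.9 kcal/mol above the minimum at the product end of the path. The step has a reaction energy of -44.1 kcal/mol at B3LYP-D3(BJ)/def2-SVP in the gas phase, in electronic energy, between the minima at the two ends of the path.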